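The step is drawn as `Nc1cc(cc(C#CC[N:3]2CCN(CC2)C)n1)C.C[CH2:6][Br:1]>>[N+:3]1(CCN(C)CC1)([CH2:6]C)CC#Cc1nc(N)cc(C)c1.[Br-:1]`. N3 is a ring nitrogen of the piperazine in the substrate, and it carries three carbon substituents: two ring methylene groups and the methylene group that links it to the alkyne. C6 in the bromoethane bears a methyl group and Br1. In the product N3 carries a fourth carbon substituent and a formal positive charge, and Br1 is a bromide anion. N3-C6 forms and C6-Br1 breaks. What happens here is a displacement of halide from an alkyl halide by a tertiary amine. How high is the barrier of this step, in which kind of energy, and counted from where? A number needs its frame, and here that is the setting: gas-phase electronic energy, with barriers counted from the separated molecules, where nothing else is named. Behind the energies and structures stands the neural network potential OrbMol v2. The saddle point of this step carries a barrier that comes to 18.8 kcal/mol above the isolated molecules, in electronic energy. Next comes the kind of energy. The treatment of low modes after Grimme gives each vibration an entropy between that of a harmonic oscillator and that of a free rotor, closer to the rotor the softer the vibration, while zero-point energy and enthalpy stay harmonic. Taken to free energy, the same saddle point has a barrier that comes to 33.9 kcal/mol above the separated molecules, in free energy (Grimme's treatment of low modes, 1 atm and 298 K). The barrier measured from the isolated molecules grows by 15.1 kcal/mol when free energy is used instead of electronic energy. From which zero is the barrier counted when a step has two partners? In electronic energy the saddle point also shows a barrier that comes to 25.8 kcal/mol above the partners' complex, in electronic energy. Counting from the complex of the two partners instead of the isolated molecules puts 7.0 kcal/mol on the electronic barrier. The free-energy scale gives a barrier that comes to 27.7 kcal/mol above the two partners' complex, in free energy. The barrier comes from one initial conformer. The potential was built to copy ωB97M-V with def2-TZVPD.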